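`N#CC[N:3]=[N+:2]=[N-:4].C[C:9](C)=[CH2:8]>>C[C:9]1(C)[N:3](CC#N)[N:2]=[N:4][CH2:8]1`

`N#CC[N:3]=[N+:2]=[N-:4].C[C:9]([N+](=O)[O-])=[CH2:8]>>C[C@@:9]1([N+](=O)[O-])[N:3](CC#N)[N:2]=[N:4][CH2:8]1`

The pair shown is made of two reactions of a single class: from left to right as drawn, a 1,3-dipolar cycloaddition of an azide to an alkene each time.

The methyl member and the nitro member share the azide on the left-hand side, `N#CC[N:3]=[N+:2]=[N-:4]`: a chain of three nitrogens, N3, N2 and N4, with the cyanomethyl group on N3, a positive formal charge on N2 and a negative one on N4. Its partner in each member is an alkene whose methylene carbon C8 is doubly bonded to C9. In the methyl member, `C[C:9](C)=[CH2:8]`, C9 carries two methyl groups; in the nitro member, `C[C:9]([N+](=O)[O-])=[CH2:8]`, it carries one methyl group and one nitro group. The right-hand side of each member is a single molecule, `C[C:9]1(C)[N:3](CC#N)[N:2]=[N:4][CH2:8]1` and `C[C@@:9]1([N+](=O)[O-])[N:3](CC#N)[N:2]=[N:4][CH2:8]1`, with a five-membered ring of C9, N3, N2, N4 and C8. N3-C9 and N4-C8 are the new bonds. C9-C8 drops to a single bond, and N3-N2 drops to a single bond. No bond is lost outright, and the formal charges on N2 and N4 are gone from the right-hand side. The one group changed stands on C9: a methyl group in the methyl member, a nitro group in the nitro member. On the left-hand side C9 is an alkene carbon; on the right-hand side it is the ring carbon bonded to N3 and C8. On each side, then, the group sits directly on an atom whose bonds change.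

Either member's reaction energy is a difference between the separate, relaxed molecules of the two sides: right-hand side less left-hand side; reaction energies are ranked with their signs, the more negative being the lower, and not ranked at 1.0 kcal/mol or less apart; the four reaction energies are electronic energies, computed for the gas phase; the four numbers rest on the structures optimised at B3LYP-D3(BJ)/def2-SVP.

For the reaction energy at M06-2X/def2-TZVP the calculation returns -29.8 kcal/mol for the methyl member and -30.2 kcal/mol for the nitro member; the two differ by 0.4 kcal/mol: too close to call.

The reaction energies at ωB97M-V/def2-TZVP are -32.7 kcal/mol (the methyl member) and -33.8 kcal/mol (the nitro member); the difference comes to 1.1 kcal/mol, and the lower value belongs to the nitro member.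

The difference, the nitro member's reaction energy less the methyl member's, is itself a reaction energy: that of a formal exchange, the nitro member's reaction run forwards and the methyl member's run backwards.

Between M06-2X/def2-TZVP and ωB97M-V/def2-TZVP the shifts in reaction energy are -2.9 kcal/mol for the methyl member, -3.6 kcal/mol for the nitro member: the difference goes from -0.4 kcal/mol to -1.1 kcal/mol, a change of 0.7 kcal/mol.

In this class, where 490 pairs of 505 reactions are counted, a reaction energy shifts by 3.4 kcal/mol in the median, a difference by 0.2 kcal/mol (sizes only); eight in ten differences change by 0.4 kcal/mol at most; a lower member is named at M06-2X/def2-TZVP in 333 pairs; at ωB97M-V/def2-TZVP that member stays lower in 317, gives way in none, and the call is too close in 16; this pair was itself counted.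

Given a further pair from this class, carry the difference at M06-2X/def2-TZVP over unchanged; eight times out of ten the difference at ωB97M-V/def2-TZVP lies within 0.4 kcal/mol of that; the lower member stays the lower in 317 of 333 pairs that can be ranked; for a single reaction energy the median shift is 3.4 kcal/mol, two times the difference's 0.2 kcal/mol or more; the counts compare one setting with the other and give no verdict on either level.

Held against that rule, this pair's difference changes by 0.7 kcal/mol, outside the rule's 0.4 kcal/mol; the call is too close at M06-2X/def2-TZVP; at ωB97M-V/def2-TZVP the lower reaction energy belongs to the nitro member.

How often such an estimate holds was counted on some computed cases of the class; for further cases it may hold less often.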